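`C[C@H:7]([OH:5])[C@@H:8](N)O`

C7 and C8 are the two reacting carbons, and they are neighbours. C7 carries a methyl group, one hydrogen and the hydroxyl group O5-H5. C8 carries an amino group, a second hydroxyl group and one hydrogen, which puts nitrogen and oxygen on the same carbon. The reactant is a three-carbon chain: the methyl carbon, C7, C8. Both C7 and C8 are drawn with defined stereochemistry, and everything is neutral as drawn. The step as drawn: `C[C@H:7]([OH:5])[C@@H:8](N)O>>N[CH2:8]O.C[CH:7]=[O:5]`. The steps of its class are taken from two public data sets and computed anew: those in which the same pattern of bonds between the same elements forms, breaks and changes in order.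

Reading across the arrow, one molecule becomes two. The bond C8-C7 breaks, and that cuts the chain between the two carbons bearing oxygen. O5-H5 breaks as well. C8-H5 forms, which means the hydroxyl hydrogen on C7's oxygen is handed to the neighbouring carbon within the same molecule. C7-O5 rises to a double bond. Four atoms do all of this: O5, H5, C7 and C8. At the saddle point they form a ring of four atoms, with H5 bridging O5 and C8 and with C7 linking those two. The amino group, the hydroxyl group on C8, the methyl group and the hydrogen on C7 all stay where they are drawn.

The two products are aminomethanol and acetaldehyde. In aminomethanol, C8 has the former H5 where C7 used to be, so it now bears two hydrogens beside its amino and hydroxyl groups. In acetaldehyde, C7 is a carbonyl carbon bearing the methyl group and its hydrogen, with O5 as the carbonyl oxygen.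

Electronic energies in the gas phase, barriers from the minimum at the reactant end of the path; both levels on geometries from B3LYP-D3(BJ)/def2-SVP. 0.0 kcal/mol: by so much this step's barrier moves from B3LYP/def2-SVP, 91.9 kcal/mol, to B3LYP-D3(BJ)/def2-SVP, 91.9 kcal/mol. The 194 steps of its class computed alike show 0.0 kcal/mol in the median for that change, eight of ten between -0.4 kcal/mol and +0.4 kcal/mol: this step lies inside that span. The class's median move, 0.0 kcal/mol, is small: what counts on a next step of this class computed alike is the allowance: the barrier at B3LYP/def2-SVP with the median added came within 0.4 kcal/mol of the barrier at B3LYP-D3(BJ)/def2-SVP in eight of ten or more of these steps. On this step itself 91.9 kcal/mol with the median added gives 91.9 kcal/mol, 0.0 kcal/mol from the 91.9 kcal/mol at B3LYP-D3(BJ)/def2-SVP: within that allowance; with nothing added the two barriers lie 0.0 kcal/mol apart; this step is one of the 194 steps counted.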